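The structures, the bonds that change, the level and the medium were what the forecaster could see; no number of the calculation was open to it. The step as drawn is `c1(/[NH+:2]=[C:3](/C)c2ccc(cc2)F)cc2ncnc(NCc3ccccc3)c2cn1.[nH:1]1cc[cH:9][c:5]1C.c1ccc(OP(Oc2ccccc2)(=O)[O-])cc1>>C1=C[C@@H:9]([C:5](C)=[NH+:1]1)[C@:3]([NH:2]c1cc2c(c(NCc3ccccc3)ncn2)cn1)(c1ccc(F)cc1)C.c1cccc(c1)OP(=O)([O-])Oc1ccccc1`. The drawing shows an addition of an indole or pyrrole to an iminium ion, with a phosphate beside both. In the substrate, N2 carries the positive charge and is doubly bonded to C3, which bears a methyl group and a fluorophenyl ring. In the pyrrole, C5 carries the methyl group and C9 is the neighbouring ring carbon. The diphenyl phosphate appears on both sides, drawn the same. Between the two sides C3-C9 forms, C3-N2 falls to a single bond, C9-C5 becomes a single bond and C5-N1 becomes a double bond. The product carries its positive charge on N1, in a five-membered ring.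

From these structures one would expect several costs. The forecaster reasoned that the pyrrole ring would be dearomatised. The forecaster judged that attack at the beta carbon C9 would be harder than attack at an alpha position. C3 was expected to lose conjugation with its aryl ring. The tight ion pair with the phosphate should temper the electrophile. Against these costs the forecaster argued that the pyrrole was electron-rich and that the cation was strongly activated. It also reasoned that the ion pair would be preserved as charge shifted toward N1. The forecaster reasoned from this balance to one value for the barrier. Because the dearomatised intermediate should lie uphill, the forecaster expected a fairly late transition state. The new C3-C9 bond should be clearly longer than a normal single bond.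

Now to the calculation. Both energies and geometries were computed with a neural network potential, OrbMol v2. Numbers mean gas-phase electronic energy, counted from the path's first minimum, save where noted; in that minimum the molecules form a single complex. For the step as drawn, the calculation arrives at a 16.7 kcal/mol barrier; the blind forecast of 17.0 kcal/mol for the barrier ended up 0.3 kcal/mol too high. Next comes an 8.5 kcal/mol reaction energy, between the minima at either end, where the products lie together as an ion pair. The barrier comes from a single starting conformer.

The geometry of the saddle point is the remaining question. Bond orders are Wiberg's, by GFN2-xTB. Around the carbon under attack, the saddle point has a C3-C9 bond order of 0.37 at the saddle point and a C3-N2 bond order of 1.31. Within the pyrrole ring, it shows a C9-C5 bond order of 1.26 and a C5-N1 bond order of 1.40. For the new bond itself, the optimised geometry shows a C3-C9 length of 1.60 Å at the product end of the path. The saddle point has C3-C9 measuring 2.12 Å at the saddle point; the forecast of 2.05 Å for C3-C9 ended up 0.07 Å too short. The potential was trained to match ωB97M-V/def2-TZVPD. To match DFT on steps of this kind, the energy of the saddle point was raised by four tenths of a kcal/mol.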